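`CO[C:1]#[CH:9].C[S:6][OH:4]`

Look at the reacting atoms first. In the alkyne, C1 carries a methoxy group, and C9, at the other end of the triple bond, carries one hydrogen. In the second molecule, S6 carries a methyl group and O4, and O4 carries H4. What becomes of these atoms? Written out, the step is `CO[C:1]#[CH:9].C[S:6][OH:4]>>CO[C:1](=[CH2:9])[S@@:6](C)=[O:4]`. As drawn, from left to right, this step is a syn addition of a sulfenic acid to an alkyne over five centres, giving the vinyl sulfoxide.

Read across the arrow and you find S6 on C1, the carbon with the methoxy group, and the former H4 on C9. So two bonds form, C9-H4 and C1-S6, and one breaks, O4-H4. The carbon-carbon triple bond of the left side is a double bond on the right, and the S6-O4 single bond becomes a double bond.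

Where does the geometry come from? The saddle point and the minima on both sides were optimised at B3LYP-D3(BJ)/def2-SVP, and each other level here is a single point on those geometries. That leaves you two open questions. How high is this saddle point above the separated molecules? And how far does that number differ from level to level? What follows is electronic energy at B3LYP-D3(BJ)/def2-SVP in the gas phase wherever nothing else is named, with each barrier counted from the separated molecules.

Begin with the shifts, taking one level at a time. Set against B3LYP-D3(BJ)/def2-SVP, M06-2X/def2-TZVP//B3LYP-D3(BJ)/def2-SVP raises the barrier, counted from the separated molecules, by 6.5 kcal/mol, both in electronic energy in the gas phase. And the remaining level? Set against B3LYP-D3(BJ)/def2-SVP, ωB97X-D/def2-TZVP//B3LYP-D3(BJ)/def2-SVP raises the barrier, counted from the separated molecules, by 6.1 kcal/mol, both in electronic energy in the gas phase.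

Where, then, do the barriers themselves stand? Here are all three, in the same order of levels: with the saddle point and the minima on both sides kept as optimised at B3LYP-D3(BJ)/def2-SVP, the barrier in electronic energy above the separated molecules in the gas phase comes to 2.8 kcal/mol at B3LYP-D3(BJ)/def2-SVP, 9.3 kcal/mol at M06-2X/def2-TZVP and 8.9 kcal/mol at ωB97X-D/def2-TZVP.

Now turn from the saddle point to the two ends of the step. What separates the relaxed molecules on the left from the relaxed product on the right? The geometry's own level gives a reaction energy of -35.3 kcal/mol in electronic energy between the separate, relaxed molecules of the two sides at B3LYP-D3(BJ)/def2-SVP in the gas phase. The single points give a reaction energy of -38.0 kcal/mol in electronic energy between the separate, relaxed molecules of the two sides at M06-2X/def2-TZVP//B3LYP-D3(BJ)/def2-SVP in the gas phase, and next to it a reaction energy of -42.0 kcal/mol in electronic energy between the separate, relaxed molecules of the two sides at ωB97X-D/def2-TZVP//B3LYP-D3(BJ)/def2-SVP in the gas phase.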